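The question: which bonds change in `COC(=O)[C:5]1=[C:4](OC(C)=O)[C@H:11]2[CH:6]=[CH:1][C@@H:10]1[CH2:3][CH2:8]2>>COC(=O)[c:5]1[c:4](OC(C)=O)[cH:11][cH:6][cH:1][cH:10]1.[CH2:3]=[CH2:8]`, and how high is the barrier of this step?

Two bonds have to break, C11-C8 and C10-C3, and no bond forms between atoms that stand apart in the reactant. C3-C8 rises to a double bond, so the two methylene carbons leave as ethylene. The other changes lie in the ring that stays behind.

The reactant is a bicyclic diene. Its bridgeheads are C10 and C11, each with one hydrogen, and three two-carbon bridges link them. The first bridge is the double bond between C5 and C4, with the methyl ester group on C5 and the acetoxy group on C4. The second is the double bond between C1 and C6, which carries only hydrogens. The third is the saturated pair C3 and C8. Any two bridges make up a six-membered ring, which gives three such rings as drawn.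

C10 is bonded to C5, C1 and C3, and C11 to C4, C6 and C8. So each bond that has to break starts at a bridgehead standing next to both double bonds. With the saturated bridge gone, the carbons C4, C5, C10, C1, C6 and C11 are left as a single ring, drawn in the product as a benzene ring. C4-C5 and C1-C6, double in the reactant, and the single bonds C11-C4, C11-C6, C5-C10 and C10-C1 all become bonds of that ring. No hydrogen moves from one atom to another. The ester and acetoxy groups stay on C5 and C4, now neighbours on the benzene ring.

The structures name the bonds; the height of the barrier for this loss of ethylene takes a calculation.

Energies are electronic, at B3LYP-D3(BJ)/def2-SVP; the barrier is counted from the minimum at the reactant end of the path; each number in a solvent rests on single points at the gas-phase geometries and is set against the gas phase; 0.5 kcal/mol or less counts as about the same.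

In the calculation the step has a barrier of 28.7 kcal/mol in the gas phase.

Acetonitrile lowers the barrier by 0.2 kcal/mol in the conductor-like model and raises it by 0.5 kcal/mol in SMD: both count as about the same as in the gas phase.

Toluene lowers the barrier by 0.1 kcal/mol in the conductor-like model and raises it by 0.7 kcal/mol in SMD: the first counts as about the same as in the gas phase.

Between the two solvents in the conductor-like model the barrier differs by 0.1 kcal/mol, which counts as about the same.

The charges are IAO charges.

The labelled atoms are the ring carbons C1, C4, C5, C6, C10 and C11 and the ethylene carbons C3 and C8: at them C11-C8 and C10-C3 break, C3-C8 rises to a double bond, and C11-C4, C11-C6, C5-C10, C10-C1, C4-C5 and C1-C6 change their order.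

The labelled atoms bear about as much charge, whatever its sign, at the transition state as at the reactant end of the path.

Of every 100 steps computed alike whose labelled atoms bear about as much charge, signs aside, at the transition state, acetonitrile in the conductor-like model lowers the barrier in 46, leaves it about the same in 36 and raises it in 18: this step is one of the 36 with about the same barrier; in SMD acetonitrile leaves this step's barrier about the same.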